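The drawing of `C[C:5]1=[C:4](c2ccccc2Cl)[CH2:1][S:3](=O)(=O)[CH2:9]1` shows a five-membered ring with a sulfonyl group in it. The sulfur S3 is flanked by two methylene carbons, C1 and C9. The ring double bond lies between C4 and C5, with an aryl ring carrying an ortho chlorine on C4 and a methyl group on C5. In this step C1-S3 and C9-S3 break and sulfur dioxide leaves. C1-C4 and C5-C9 each rise to a double bond, and C4-C5 drops to a single bond.

From the structures one would expect the two ring substituents to leave the breaking carbon-sulfur bonds alone, since neither stands on a carbon that loses its sulfur. The forecaster reasoned that the barrier should lie close to that of the same ring without these groups. It thought that opening the substituted ring might bring the barrier slightly under that value. For the overall balance, the forecaster argued that two carbon-sulfur single bonds would be traded for the pi bonds of a conjugated diene and, mistakenly, a further sulfur-oxygen pi bond (the drawn sulfone already has both sulfur-oxygen double bonds, and the sulfur gains a lone pair instead). It expected the electronic energy to end slightly on the uphill side.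

What follows is electronic energy at ωB97M-V/def2-TZVP on geometries from B3LYP-D3(BJ)/def2-SVP in the gas phase wherever nothing else is named, with each barrier counted from the reactant at its lowest located minimum. For the climb to the saddle point, the calculation has a 35.0 kcal/mol barrier in electronic energy above the reactant at its lowest located minimum at ωB97M-V/def2-TZVP//B3LYP-D3(BJ)/def2-SVP in the gas phase. The blind forecast of 33.0 kcal/mol for the barrier in electronic energy above the reactant at its lowest located minimum at ωB97M-V/def2-TZVP//B3LYP-D3(BJ)/def2-SVP in the gas phase came out 2.0 kcal/mol too low, which counts as a hit.

A chemist planning a reaction will want to see this figure in other kinds of energy. Adding the zero-point term gives a 33.1 kcal/mol barrier in electronic energy with zero-point energy above the reactant at its lowest located minimum at ωB97M-V/def2-TZVP//B3LYP-D3(BJ)/def2-SVP in the gas phase. Next comes a 33.4 kcal/mol barrier in enthalpy above the reactant at its lowest located minimum at ωB97M-V/def2-TZVP//B3LYP-D3(BJ)/def2-SVP in the gas phase.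

Here the calculation arrives at a 32.9 kcal/mol barrier in free energy (harmonic, 1 atm) above the reactant at its lowest located minimum at ωB97M-V/def2-TZVP//B3LYP-D3(BJ)/def2-SVP in the gas phase. The free energy of activation is the height of the saddle point above the reactant, the figure that goes with a rate. Treating the low modes separately gives a 32.8 kcal/mol barrier in free energy (low modes after Grimme, 1 atm) above the reactant at its lowest located minimum at ωB97M-V/def2-TZVP//B3LYP-D3(BJ)/def2-SVP in the gas phase. The standard state is the remaining setting, and changing it gives a 32.9 kcal/mol barrier in free energy (harmonic, 1 M) above the reactant at its lowest located minimum at ωB97M-V/def2-TZVP//B3LYP-D3(BJ)/def2-SVP in the gas phase and a 32.8 kcal/mol barrier in free energy (low modes after Grimme, 1 M) above the reactant at its lowest located minimum at ωB97M-V/def2-TZVP//B3LYP-D3(BJ)/def2-SVP in the gas phase.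

The minimum at the reactant end of the path is a second starting point, and from there the calculation has a 34.9 kcal/mol barrier in electronic energy above the minimum at the reactant end of the path at ωB97M-V/def2-TZVP//B3LYP-D3(BJ)/def2-SVP in the gas phase.

Splitting the ring into `C=C(C)C(=C)c1ccccc1Cl` and sulfur dioxide comes with a 20.0 kcal/mol reaction energy in electronic energy between the separate, relaxed molecules of the two sides at ωB97M-V/def2-TZVP//B3LYP-D3(BJ)/def2-SVP in the gas phase. The blind forecast of 6.0 kcal/mol for the reaction energy in electronic energy between the separate, relaxed molecules of the two sides at ωB97M-V/def2-TZVP//B3LYP-D3(BJ)/def2-SVP in the gas phase came out 14.0 kcal/mol too low.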